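Let us start with what the forecaster has on the board and what it lacks. It has the drawn reaction, `[H]/N=C(/C[N:7](N)[CH2:6][CH3:2])[C:5]#[N:8]>>[H]/N=C1/C[N:7](N)/[C:5]1=[N:8]\[H].[CH2:2]=[CH2:6]`, the list of bonds that change, and the method. It has no geometry, no energy and no bond order from the calculation.

We read the drawing ourselves. The reactant `[H]/N=C(\[C:5]#[N:8])C[N:7](N)[CH2:6][CH3:2]` carries an ethyl group on N7, made of C6 and C2, and H2 sits on the terminal carbon C2. The cyano group is C5 and N8. In the products, `[H]/N=C1/C[N:7](N)/[C:5]1=[N:8]\[H]` and `[CH2:2]=[CH2:6]`, N7-C5 forms and closes a four-membered ring. N8-H2 forms as well. C2-H2 breaks and C6-N7 breaks, so the two ethyl carbons leave as ethylene. The reacting atoms H2, C2, C6, N7, C5 and N8 make a ring of six atoms at the transition state.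

Now the forecaster's line of thought. The forecaster reasoned that the hydrogen shift and the ring closure would be tightly coupled. It reasoned that N8 could take up H2 only if the attack of N7 on C5 were already far gone. The lone pair on N7 and the neighbouring amino nitrogen should, in the forecaster's view, help that attack. Against this, the forecaster argued that the small ring and the bending of the cyano group would make the product side costly. It thought that the transition state would have to carry part of that cost. The forecaster judged that removing a hydrogen from an unactivated methyl carbon should be expensive, since nothing would stabilise C2 or C6. From all this a high barrier was expected. The forecaster pictured a stretched bond from C2 to H2, and it pictured the bond from C6 to N7 as long but still present. Because making and breaking would both be partly done, the forecaster concluded that the transition state should be central.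

Now we turn to the optimised saddle point, beginning with the hydrogen. At the start of the path we have a C2-H2 distance of 1.10 Å at the reactant end of the path, and at the top we find a C2-H2 distance of 1.61 Å at the transition state. The forecast of 1.40 Å for C2-H2 is 0.21 Å shorter than the calculated value. On its other side the hydrogen shows an N8-H2 distance of 1.19 Å.

Next we look at the ethyl group's link to nitrogen. The reactant minimum has a C6-N7 distance of 1.46 Å at the reactant end of the path, and the saddle point has a C6-N7 distance of 1.67 Å at the transition state. For this length, the forecast of 2.10 Å for C6-N7 is 0.43 Å longer than the calculated value. The closing bond of the small ring stands at an N7-C5 distance of 1.54 Å.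

How far has each bond come? A word on terms: by bond order is meant the Wiberg bond order in the IAO basis, by charge the IAO charge, at B3LYP-D3(BJ)/def2-SVP. In these terms, N7-C5 has made 72% of its change in bond order at the transition state, and N8-H2 has made 63% of its change in bond order. On the breaking side, C2-H2 has made 67% of its change in bond order, while C6-N7 has made 29% of its change in bond order. Side by side, the bond order of C6-N7 at the transition state, 0.70, is larger than that of C2-H2, 0.32. As for the sequence, along the path N7-C5 changes before C6-N7, and along the path C2-H2 and N8-H2 change together. Over the whole set, on average the four forming and breaking bonds stand at 58% of their change in bond order at the transition state. On where the saddle point lies along the path, the blind forecast that the transition state would be central holds: this is a central transition state.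

That leaves the energies. Our convention: what follows is electronic energy at ωB97M-V/def2-TZVP on geometries from B3LYP-D3(BJ)/def2-SVP in the gas phase wherever nothing else is named, with each barrier counted from the minimum at the reactant end of the path. Between the two ends, the computation arrives at a reaction energy in electronic energy between the minima at the two ends of the path at ωB97M-V/def2-TZVP//B3LYP-D3(BJ)/def2-SVP in the gas phase that comes to 27.8 kcal/mol. For the climb, the geometry method itself yields a 75.1 kcal/mol barrier in electronic energy above the minimum at the reactant end of the path at B3LYP-D3(BJ)/def2-SVP in the gas phase. A second functional returns an 81.0 kcal/mol barrier in electronic energy above the minimum at the reactant end of the path at M06-2X/def2-TZVP//B3LYP-D3(BJ)/def2-SVP in the gas phase. Our reference method comes out with an 80.3 kcal/mol barrier in electronic energy above the minimum at the reactant end of the path at ωB97M-V/def2-TZVP//B3LYP-D3(BJ)/def2-SVP in the gas phase. Set against that value, the blind forecast of 55.0 kcal/mol for the barrier in electronic energy above the minimum at the reactant end of the path at ωB97M-V/def2-TZVP//B3LYP-D3(BJ)/def2-SVP in the gas phase lies 25.3 kcal/mol under the calculated value.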